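`C1CC1[C:7]#[N+:5][O-:1].C[C:3]#[CH:2]>>C[c:3]1[o:1][n:5][c:7](C2CC2)[cH:2]1`

`C1CC1[C:7]#[N+:5][O-:1].COB(OC)[C:3]#[CH:2]>>COB(OC)[c:3]1[o:1][n:5][c:7](C2CC2)[cH:2]1`

The two reactions shown share their class: either one, taken from left to right as drawn, is a 1,3-dipolar cycloaddition of a nitrile oxide to an alkyne.

The single change between the two reactions is the group on C3: a methyl group in the methyl member, a dimethoxyboryl group in the dimethoxyboryl member, with boron as the atom bound to C3 and two methoxy groups on that boron. On the left-hand side of each member stand two molecules. One is the same in both: a cyclopropyl ring on C7, C7 triple-bonded to N5, N5 bonded to O1, with a formal plus charge on N5 and a formal minus charge on O1. The other is a terminal alkyne, C2 carrying its hydrogen and triple-bonded to C3. On the right-hand side stands one molecule, with a five-membered ring running O1, N5, C7, C2, C3 and no formal charges. Two bonds form, for both members alike: C7-C2 and O1-C3. The triple bonds C7-N5 and C2-C3 are gone; those atoms are joined by ring bonds on the right-hand side. The varied group sits directly on C3, an atom whose bonds change, on both sides: on the alkyne carbon at the left, on the ring carbon bonded to O1 at the right.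

The four numbers rest on the structures optimised in the gas phase; either member's reaction energy is a difference between the separate, relaxed molecules of the two sides: right-hand side less left-hand side; lower means more negative or less positive, and a lower member is named only where the two differ by more than 1.0 kcal/mol; the reaction energies compared are electronic ones, from the single level B3LYP-D3(BJ)/def2-SVP. In the gas phase, -82.4 kcal/mol is computed as the reaction energy of the methyl member, -79.2 kcal/mol as that of the dimethoxyboryl member; the methyl member's reaction energy is the lower of the two, by 3.2 kcal/mol. The methyl member has a reaction energy of -79.8 kcal/mol in a conductor-like polarizable continuum model of acetonitrile, the dimethoxyboryl member one of -75.2 kcal/mol: a difference of 4.6 kcal/mol, and the methyl member lies lower. The difference, the dimethoxyboryl member's reaction energy less the methyl member's, is itself a reaction energy: that of a formal exchange, the dimethoxyboryl member's reaction run forwards and the methyl member's run backwards. From the gas phase to the conductor-like model of acetonitrile, +2.6 kcal/mol is the shift of the methyl member's reaction energy and +4.0 kcal/mol that of the dimethoxyboryl member's; the difference reads +3.2 kcal/mol in the gas phase and +4.6 kcal/mol in the conductor-like model of acetonitrile and so changes by 1.4 kcal/mol. In this class, where 101 pairs of 82 reactions are counted, this change of medium shifts a reaction energy by 2.1 kcal/mol and the difference within a pair by 0.4 kcal/mol, median sizes; in eight pairs out of ten the difference changes by at most 0.9 kcal/mol; 61 pairs can be ranked in the gas phase, and in the conductor-like model of acetonitrile the ranking is unchanged in 55, reversed in none and lost, as too close, in 6; that count includes this pair. On a further pair from this class, estimate the difference in the conductor-like model of acetonitrile by the one in the gas phase; eight times out of ten the two lie within 0.9 kcal/mol; the lower member stays the lower in 55 of 61 pairs that can be ranked; for a single reaction energy the median shift is 2.1 kcal/mol, two times the difference's 0.4 kcal/mol or more; agreement between the two settings is counted; the accuracy of the continuum model is a separate matter. This pair: a change of 1.4 kcal/mol in the difference, outside the 0.9 kcal/mol that covers eight pairs in ten; the methyl member stays the lower member, in the gas phase and in the conductor-like model of acetonitrile.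

How often such an estimate holds was counted on some computed cases of the class; for further cases it may hold less often.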